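What does each side of this step hold, and which bonds differ between the two sides: `C[B:6](C)[O:1][CH:7]=[CH2:4].C[C@H](CC#N)[CH:2]=[O:8]>>C[C@H](CC#N)[C@H:2]([CH2:4][CH:7]=[O:1])[O:8][B:6](C)C`?

Start with the groups at the reacting atoms. In `[CH2:4]=[CH:7][O:1][B:6](C)C`, two methyl groups sit on boron B6, which is bonded to O1, and O1 stands on a vinyl unit made of C7 and its methylene end C4. In `C[C@@H]([CH:2]=[O:8])CC#N`, the aldehyde carbon C2 carries the doubly bonded oxygen O8, and next to C2 stands a stereocentre bearing a methyl group and a cyanomethyl group.

The step drawn here, read from left to right, is an aldol addition of a boron enolate to an aldehyde over a ring of six in which boron passes from the enolate's oxygen to the aldehyde's.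

The right side is one molecule, `C[B:6](C)[O:8][C@@H:2]([CH2:4][CH:7]=[O:1])[C@H](C)CC#N`. Two bonds are new there: C4-C2 joins the methylene end of the enolate to the aldehyde carbon, and B6-O8 ties boron to the oxygen of the aldehyde. The bond O1-B6 breaks. C7-O1 rises to a double bond, and C7 with O1 is now an aldehyde group. C4-C7 drops to a single bond, and C4 is a methylene group between C2 and C7. O8-C2 drops to a single bond, and O8 now carries the dimethylboryl group. On the product side C2 is drawn as a new stereocentre, bonded to the stereocentre that the aldehyde brought with it.

Both reaction energies are taken between the separate, relaxed molecules of the two sides, the reactant side's energy being taken off the product side's; in this class two molecules become one; everything here is at B3LYP-D3(BJ)/def2-SVP in the gas phase, the geometries and harmonic frequencies too. The electronic reaction energy of this step, -27.9 kcal/mol, becomes -24.5 kcal/mol with zero-point energy: the correction amounts to +3.4 kcal/mol. Every vibration keeps some energy even at absolute zero, its zero-point energy, and the correction is the change of that energy; where two molecules join, part of their translation and rotation turns into new vibrations, which add to the product side's zero-point energy. Taking every class together, over 30,156 computed steps in which two molecules become one, none larger than 28 non-hydrogen atoms, the corrections have +4.5 kcal/mol as their median, and four in five of them lie from +3.4 kcal/mol to +5.6 kcal/mol; for a similar step of a class not counted here the rule by the count of molecules says: add 4.5 kcal/mol to its electronic reaction energy; margin 1.1 kcal/mol. That margin comes from the classes counted, most of them cycloadditions, and holds less often outside them. Taken by itself, this class has 70 counted steps with a median correction of +4.2 kcal/mol, and +3.3 kcal/mol to +4.8 kcal/mol holds four in five; the step told here stands inside that range. On a further step of the class the estimate of the reaction energy with zero-point energy is its electronic reaction energy plus 4.2 kcal/mol, with a margin of 0.9 kcal/mol, that range's farthest reach from its median, which covers at least four in five of the counted steps; a margin here is on the correction alone, not on the reaction energy's own accuracy. For this step the count of molecules alone leads to -23.4 kcal/mol, the calculation to -24.5 kcal/mol: a gap of 1.1 kcal/mol, inside the count's margin of 1.1 kcal/mol. The class's rule, worked likewise: -27.9 kcal/mol plus 4.2 kcal/mol gives -23.7 kcal/mol, and that lies 0.8 kcal/mol from the computed -24.5 kcal/mol, inside the class's margin of 0.9 kcal/mol; here the class's rule comes nearer.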